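A: Begin at the reactant end, with every bond still as drawn. The molecule is `C[c:3]1o[cH:9][c:6](N)[c:8]1N`: a five-membered ring holding one oxygen, a methyl group on C3, an amino group on C8 and another on C6, and a lone hydrogen on C9.

B: And the oxygen is joined to both C3 and C9. Where does the path end?

A: At `C[C:3]12O[CH:9]1[C:6](N)=[C:8]2N`. The only bond that forms is C3-C9, right across the ring. C3, C9 and the oxygen then make a three-membered ring, while C3, C8, C6 and C9 make a four-membered one. The two rings share the new bond.

B: The drawing changes elsewhere too. Which of the ring bonds are redrawn?

A: Three of them. C3-C8 drops to a single bond. C8-C6 rises to a double bond. C6-C9 drops to a single bond. Nothing breaks.

B: Then my questions are these. How far apart are C3 and C9 at the start of the stretch in which the bonds change, and what has been paid by then? Where on that stretch does the transition state lie? How high is it? Do the four changes come in one go or in several?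

A: Two conventions come ahead of any number. On how a bond is counted, the bond orders are of Wiberg's kind, in the IAO basis. On the energies, the level is B3LYP-D3(BJ)/def2-SVP in the gas phase and the energies are given in electronic energy, unless something else is named; a barrier is counted from the minimum at the reactant end of the path.

B: Fine. Look at the gap between C3 and C9 near the start of the stretch.

A: In the calculation, at 8% of the stretch of the path in which the bonds change the electronic energy at B3LYP-D3(BJ)/def2-SVP in the gas phase is 91.0 kcal/mol above the minimum at the reactant end of the path, with C3-C9 at 2.06 Å (bond order 0.25).

B: Now the top. Where is it?

A: According to the computed path, the transition state comes at 29% of the stretch of the path in which the bonds change. As a verdict on its character, judged by how far the bond changes have come, the transition state is central.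

B: And the new bond itself, where does it reach its midpoint?

A: By the bond order, C3-C9 is half changed at 34% of the stretch of the path in which the bonds change.

B: The height, then.

A: The path's own summit amounts to a 93.2 kcal/mol barrier in electronic energy above the minimum at the reactant end of the path at B3LYP-D3(BJ)/def2-SVP in the gas phase. A second energy on the same geometries yields a 90.6 kcal/mol barrier in electronic energy above the minimum at the reactant end of the path at ωB97M-V/def2-TZVP//B3LYP-D3(BJ)/def2-SVP in the gas phase.

B: What of the sequence of the four changes?

A: On that question, along the path the bonds change in one stage.

B: Last, the product side. What does the three-membered ring's carbon-carbon edge look like close to the end of the stretch, and where does the energy stand there?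

A: For that point the calculation finds that at 95% of the stretch of the path in which the bonds change the electronic energy at B3LYP-D3(BJ)/def2-SVP in the gas phase is 73.9 kcal/mol above the minimum at the reactant end of the path, with C3-C9 at 1.59 Å (bond order 0.90).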